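How high is the barrier of this step, and is there one number for it or several?

Start with the drawing: `C[Si](C)(C)Cc1cc[c:4](-[c:5]2[n:3][o:2][c:8](=O)[o:7]2)o1>>C[Si](C)(C)Cc1cc[c:4]([N:3]=[C:5]=[O:7])o1.O=[C:8]=[O:2]`. On the left, C4 is a carbon of a furan ring, and it carries C5, which belongs to a second ring. That second ring has five atoms. Walk around it and you meet C5, N3, O2, C8 and O7, and C8 also holds a carbonyl oxygen. The trimethylsilylmethyl group stands on the other carbon beside the furan oxygen, and it keeps its place on the right-hand side.

Now compare the two sides. On the right, C4 is bound to N3, so the C4-N3 bond forms. The C4-C5, N3-O2 and C8-O7 bonds break. C5-O7 rises to a double bond in the new chain that hangs on C4. O2-C8 rises to a double bond in the carbon dioxide that departs.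

The step drawn here, read from left to right, is a loss of carbon dioxide from a dioxazolone to an isocyanate (the Lossen type).

Three questions are open. How high does the saddle point stand above the reactant? What happens to that height when the same structures are evaluated with other methods? And where does the step end in energy?

Before any number, we fix the setting, unless another is named: electronic energy, ωB97M-V/def2-TZVP//B3LYP-D3(BJ)/def2-SVP, the gas phase, with a barrier measured from the reactant at its lowest located minimum. For this saddle point, the calculation arrives at a 42.9 kcal/mol barrier above the reactant at its lowest located minimum, in electronic energy at ωB97M-V/def2-TZVP//B3LYP-D3(BJ)/def2-SVP in the gas phase.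

Now hold the structures still and change the method used for the energy alone. Side by side, one set of structures, the saddle point and the minima on both sides as optimised at B3LYP-D3(BJ)/def2-SVP, gives a barrier in electronic energy above the reactant at its lowest located minimum in the gas phase of 38.9 kcal/mol at B3LYP-D3(BJ)/def2-SVP, 37.2 kcal/mol at B3LYP-D3(BJ)/6-31G(d), 49.4 kcal/mol at M06-2X/6-31G(d), 45.4 kcal/mol at PBE0-D3(BJ)/def2-SVP and 42.9 kcal/mol at ωB97M-V/def2-TZVP.

Each of these can also be read against the method that produced the geometries. Take the comparisons one at a time. In the first comparison, in electronic energy in the gas phase, the change from B3LYP-D3(BJ)/def2-SVP to B3LYP-D3(BJ)/6-31G(d)//B3LYP-D3(BJ)/def2-SVP lowers the barrier, counted from the reactant at its lowest located minimum, by 1.7 kcal/mol. In the second, in electronic energy in the gas phase, the change from B3LYP-D3(BJ)/def2-SVP to PBE0-D3(BJ)/def2-SVP//B3LYP-D3(BJ)/def2-SVP raises the barrier, counted from the reactant at its lowest located minimum, by 6.5 kcal/mol. In the third, in electronic energy in the gas phase, the change from B3LYP-D3(BJ)/def2-SVP to M06-2X/6-31G(d)//B3LYP-D3(BJ)/def2-SVP raises the barrier, counted from the reactant at its lowest located minimum, by 10.5 kcal/mol.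

That leaves the far end of the path, with the isocyanate and carbon dioxide on the right. The step has a reaction energy that comes to -41.7 kcal/mol between the minima at the two ends of the path, in electronic energy at ωB97M-V/def2-TZVP//B3LYP-D3(BJ)/def2-SVP in the gas phase. The geometry method gives a reaction energy that comes to -46.3 kcal/mol between the minima at the two ends of the path, in electronic energy at B3LYP-D3(BJ)/def2-SVP in the gas phase.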